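What did the forecaster have in hand, and what was missing? It had the drawn structures, `C[CH2:4][CH3:9]` and `[CH2:3]=[CH:1]C#N`, the bonds that change, and the way the energies are counted. It had no energy, no length and no bond order from the calculation.

The structures alone say this much. C4 and C9 are neighbours in the alkane, and each carries a hydrogen that leaves. C4-H4 breaks and C9-H9 breaks. H4-C1 forms and H9-C3 forms. C1 carries the cyano group and C3 is the methylene end of the double bond. The reacting atoms C4, H4, C1, C3, H9 and C9 form a ring of six atoms at the transition state. For the names used below, partner A is `C[CH2:4][CH3:9]`, which bears H4, C4, H9 and C9, and partner B is `[CH2:3]=[CH:1]C#N`, which bears C1 and C3.

From there the forecaster reasoned that two strong, nonpolar bonds to hydrogen would have to stretch at once. It thought that the cyano group would help through a push and pull of charge, and it expected the step to stay difficult all the same. The forecaster judged the overall energy change to be near zero, so it expected a transition state midway between the two sides. For the lengths, the forecaster argued that a hydrogen on a secondary carbon should come away more readily than one on a primary carbon, so it expected C4-H4 to be somewhat more stretched. It pictured H9 as still on its way to C3, which should leave that contact long.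

What has to be known first is the geometry of the saddle point. How long is C4-H4 there? The optimised structure starts from a C4-H4 distance of 1.10 Å at the reactant end of the path and reaches a C4-H4 distance of 1.29 Å at the transition state. The forecast of 1.40 Å for C4-H4 came out 0.11 Å too long, which counts as a hit. And the new contact at the methylene end? The saddle point has an H9-C3 distance of 1.29 Å. On this distance, the forecast of 1.45 Å for H9-C3 came out 0.16 Å too long. The other two bonds to hydrogen stand beside these: C4-H4 at the transition state, 1.29 Å, is shorter than C9-H9, 1.46 Å, and H9-C3 at the transition state, 1.29 Å, is shorter than H4-C1, 1.48 Å. The forecaster's guess that C4-H4 would be more stretched than C9-H9 did not hold.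

Lengths alone do not tell how far a bond has changed. A convention is needed here: charges are IAO charges and bond orders are Wiberg bond orders in the IAO basis, at B3LYP-D3(BJ)/def2-SVP. By that measure H9-C3 stands at 59% of its change in bond order at the transition state, and C4-H4 stands at 42% of its change in bond order. Over all four, the four forming and breaking bonds have made 50% of their change in bond order on average. Where on the path does that put the saddle point? The blind forecast that the transition state would be central holds: the saddle point is central.

How high is it? A convention comes before any energy: the level is ωB97M-V/def2-TZVP//B3LYP-D3(BJ)/def2-SVP in the gas phase and the energies are given in electronic energy, unless something else is named; a barrier is counted from the separated molecules. What does reaching that geometry cost each molecule? In the computed split, the 52.9 kcal/mol of electronic energy to distort partner A, the 17.0 kcal/mol of electronic energy to distort partner B and the electronic interaction energy of -30.6 kcal/mol between them add up to the barrier of 39.3 kcal/mol in electronic energy above the separated molecules at B3LYP-D3(BJ)/def2-SVP in the gas phase. With the energy taken again on the same geometries, the climb comes out as a 46.6 kcal/mol barrier in electronic energy above the separated molecules at M06-2X/def2-TZVP//B3LYP-D3(BJ)/def2-SVP in the gas phase. The third treatment of the same geometries yields a 47.7 kcal/mol barrier in electronic energy above the separated molecules at ωB97M-V/def2-TZVP//B3LYP-D3(BJ)/def2-SVP in the gas phase. As for the height, the blind forecast of 52.0 kcal/mol for the barrier in electronic energy above the separated molecules at ωB97M-V/def2-TZVP//B3LYP-D3(BJ)/def2-SVP in the gas phase came out 4.3 kcal/mol too high.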